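`CC(C)Cc1cccc(-[c:4]2[n:8][s:2][c:9](=O)[o:1]2)c1`

Draw the molecule out and the groups are easy to place. The heterocycle is a five-membered ring with one oxygen, one sulfur and one nitrogen in it. The aryl ring with its isobutyl group sits on C4, and C4 is also bonded to N8 and O1. C9 carries a carbonyl oxygen and is bonded to O1 and S2, and S2 in turn is bonded to N8.

The whole step as drawn is `CC(C)Cc1cccc(-[c:4]2[n:8][s:2][c:9](=O)[o:1]2)c1>>CC(C)Cc1cccc([C:4]#[N+:8][S-:2])c1.O=[C:9]=[O:1]`. As drawn, from left to right, this step is a loss of carbon dioxide from a 1,3,4-oxathiazol-2-one to a nitrile sulfide.

On the page, two ring bonds break, C4-O1 and S2-C9. C4-N8 ends up drawn as a triple bond in the nitrile sulfide, and C9-O1 becomes one of the two double bonds of carbon dioxide.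

The forecaster reasoned that the two breaking bonds were unlike. The forecaster expected S2-C9 to be the weak bond of the pair, a long link from a large, soft sulfur to the carbonyl carbon. It reasoned that C4-O1 would be shorter and stronger, with C4 held in conjugation with the ring nitrogen and the aryl group. S2-C9 should then stretch first and C4-O1 should break only afterwards. The path would then run in two stages through a single transition state. The forecaster judged that this transition state would sit midway between the two ends of the path. The forecaster reasoned that the ring would need sustained heating to fall apart, and it thought the aryl group would help only mildly.

Now the path itself. Energies are given in electronic energy at B3LYP-D3(BJ)/def2-SVP in the gas phase, unless something else is named, and a barrier is counted from the minimum at the reactant end of the path. By bond order is meant the Wiberg bond order in the IAO basis.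

The bonds to watch are C4-O1 and S2-C9. 2% into the stretch of the path in which the bonds change, the electronic energy at B3LYP-D3(BJ)/def2-SVP in the gas phase stands at 6.0 kcal/mol above the minimum at the reactant end of the path; C4-O1 is 1.46 Å long (bond order 0.96), S2-C9 is 1.84 Å long (0.98).

Where does the transition state lie? The transition state comes at 48% of the stretch of the path in which the bonds change. The blind forecast that the transition state would be central does not hold: judged by how far the bond changes have come, the transition state is late.

The climb to that saddle point comes to a 33.5 kcal/mol barrier in electronic energy above the minimum at the reactant end of the path at B3LYP-D3(BJ)/def2-SVP in the gas phase. Beside it stands a 41.0 kcal/mol barrier in electronic energy above the minimum at the reactant end of the path at ωB97M-V/def2-TZVP//B3LYP-D3(BJ)/def2-SVP in the gas phase. On the barrier, the blind forecast of 33.0 kcal/mol for the barrier in electronic energy above the minimum at the reactant end of the path at B3LYP-D3(BJ)/def2-SVP in the gas phase came out 0.5 kcal/mol too low, which counts as a hit.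

Do C4-O1 and S2-C9 change together or one after the other? The blind forecast that S2-C9 would change before C4-O1 along the path does not hold: along the path S2-C9 lags behind C4-O1. By the path's own measure, C4-O1 reaches half of its change at 32% of the stretch of the path in which the bonds change, and S2-C9 reaches half of its change at 48% of that stretch. The blind forecast that the path would run in two stages does not hold: along the path the bonds change in one stage.

Now C4-O1 and S2-C9 once more, on the far side of the saddle point. 73% into the stretch of the path in which the bonds change, the electronic energy at B3LYP-D3(BJ)/def2-SVP in the gas phase stands at 27.6 kcal/mol above the minimum at the reactant end of the path; C4-O1 is 2.30 Å long (bond order 0.07), S2-C9 is 2.44 Å long (0.26). The point at 73% of that stretch is not the path's end: its energy stands 19.3 kcal/mol above the minimum at the product end of the path. The whole step comes to a reaction energy of 8.3 kcal/mol in electronic energy between the minima at the two ends of the path at B3LYP-D3(BJ)/def2-SVP in the gas phase.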